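Start with the structure as drawn, `[H]/[O+]=[C-:2]/[N:5](N)/[C:4](N)=N/O`. C2 is a carbon with a formal negative charge, doubly bonded to a protonated oxygen that carries the formal positive charge, and singly bonded to N5. N5 is a fully substituted nitrogen: besides C2 it holds an amino group and the carbon C4. C4 is the centre of an amidoxime-type unit, with its own amino group and a double bond to a nitrogen that bears a hydroxyl group. C2 and C4 are therefore both attached to N5 and have no bond to each other.

Now the product, `N[C:4](=N\O)/[C:2](O)=[N:5]/N`. Here C4 sits directly on C2, so C2-C4 forms. The link C4-N5 breaks. N5 keeps its amino group and is now drawn with a double bond to C2, while the oxygen on C2 is drawn as an ordinary hydroxyl group and the formal charges are gone. In plain words, the whole amidoxime carbon with its substituents moves from the nitrogen to the neighbouring carbon, all in the same step.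

The saddle point and the minima on both sides of it were optimised at B3LYP-D3(BJ)/def2-SVP in the gas phase; every other level named below is a single point on those structures. What does such a shift of a carbon group cost? And how does the answer read when the energy is evaluated at other levels? One convention comes beforehand: unless something else is named, an energy here is an electronic energy at B3LYP-D3(BJ)/def2-SVP in the gas phase, and a barrier is counted from the minimum at the reactant end of the path.

For the barrier, with the saddle point and the minima on both sides kept as optimised at B3LYP-D3(BJ)/def2-SVP, the barrier in electronic energy above the minimum at the reactant end of the path in the gas phase comes to 38.8 kcal/mol at B3LYP-D3(BJ)/def2-SVP, 38.6 kcal/mol at B3LYP/def2-SVP, 39.3 kcal/mol at M06-2X/def2-TZVP and 40.0 kcal/mol at ωB97M-V/def2-TZVP.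

The other open number is the energy of the product side against the starting side. The geometry's own level yields a -38.7 kcal/mol reaction energy in electronic energy between the minima at the two ends of the path at B3LYP-D3(BJ)/def2-SVP in the gas phase. Leaving out the dispersion term, one obtains a -38.9 kcal/mol reaction energy in electronic energy between the minima at the two ends of the path at B3LYP/def2-SVP//B3LYP-D3(BJ)/def2-SVP in the gas phase. Next in the list stands a -37.0 kcal/mol reaction energy in electronic energy between the minima at the two ends of the path at M06-2X/def2-TZVP//B3LYP-D3(BJ)/def2-SVP in the gas phase. The remaining level returns a -35.8 kcal/mol reaction energy in electronic energy between the minima at the two ends of the path at ωB97M-V/def2-TZVP//B3LYP-D3(BJ)/def2-SVP in the gas phase.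

Back to the barrier, now as shifts against the geometry's own level, taken in the same order. As for the dispersion term, at B3LYP-D3(BJ)/def2-SVP, in electronic energy, the D3(BJ) dispersion term moves the barrier, counted from the minimum at the reactant end of the path, by 0.2 kcal/mol, which counts as about the same. Turning to the next level, in electronic energy in the gas phase, the change from B3LYP-D3(BJ)/def2-SVP to M06-2X/def2-TZVP//B3LYP-D3(BJ)/def2-SVP moves the barrier, counted from the minimum at the reactant end of the path, by 0.6 kcal/mol, which counts as about the same. Finally, in electronic energy in the gas phase, the change from B3LYP-D3(BJ)/def2-SVP to ωB97M-V/def2-TZVP//B3LYP-D3(BJ)/def2-SVP raises the barrier, counted from the minimum at the reactant end of the path, by 1.3 kcal/mol.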